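What did the forecaster have to work with? Only the drawn structures, the list of changing bonds, the level and the medium. No energy, no length, no bond order. I keep that in mind and go step by step.

I look at the reactant myself: `C/[N:7]=[C:2](\O)[NH:4][CH:8](C)C`. N4 carries a hydrogen and the isopropyl carbon C8. N7 carries a methyl group and is drawn with a double bond to C2. C2 also bears a hydroxyl group. Now the product: `[H]/[N:4]=[C:2](/O)[N:7](C)[CH:8](C)C`. Here C8 sits on N7, next to the methyl group, and N4 keeps only its hydrogen. So C8-N4 breaks and C8-N7 forms. C2-N7 drops to a single bond and N4-C2 rises to a double bond. The reacting atoms C8, N4, C2 and N7 make a ring of four atoms at the saddle point.

Now the forecaster's reasoning. The forecaster reasoned that the two sides should be close in energy. From this it reasoned that the transition state should be central. The forecaster pictured the isopropyl carbon bridging both nitrogens in a tight four-membered arrangement, and it thought such a shift would be costly. It expected some relief from the two methyl groups on the migrating carbon, which should steady a partial positive charge there. The forecaster thought the hydroxyl group and the nitrogen lone pairs would also help the fragment left behind. Weighing these, it guessed a barrier that would be high but softened by those effects. For the two partial bonds it expected long and alike distances, with the breaking bond expected to be a touch longer than the forming one.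

Next, the calculation. I take geometry before energy. The saddle point shows C8-N7 at 2.29 Å and C8-N4 at 2.30 Å at the transition state. For what comes next I fix the meaning of the terms: charges are IAO charges and bond orders are Wiberg bond orders in the IAO basis, at B3LYP-D3(BJ)/def2-SVP on the data set's geometries. The migrating carbon keeps a bond order of 0.30 for C8-N7 at the transition state and a bond order of 0.35 for C8-N4. The framework shows a bond order of 1.42 for N4-C2 and a bond order of 1.47 for C2-N7. On how far each has come: C8-N7 stands at 30% of its change in bond order, and C8-N4 stands at 65% of its change in bond order. On the average: the two forming and breaking bonds have made 47% of their change in bond order on average. The calculation puts a charge of 0.12 e on C8.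

Now I need energies, and a convention for them: what follows is electronic energy at B3LYP-D3/TZVP in the gas phase wherever nothing else is named, with each barrier counted from the reactant as the data set optimised it on its own. The RGD1 data set reports no path followed from this saddle point at a DFT level; it assigned the saddle point to this reaction with a trained classifier; the energies, at B3LYP-D3/TZVP, are the set's own, and the bond orders and charges are ours, at B3LYP-D3(BJ)/def2-SVP on the set's geometries. The calculation gives a 68.3 kcal/mol barrier in electronic energy at B3LYP-D3/TZVP in the gas phase (above the reactant as the data set optimised it on its own). Between the two sides it gives a reaction energy of -2.6 kcal/mol in electronic energy at B3LYP-D3/TZVP in the gas phase (between the molecules of the two sides, each as the data set optimised it on its own). For the way back it gives a reverse barrier in electronic energy at B3LYP-D3/TZVP in the gas phase (above the product as the data set optimised it on its own) that comes to 70.9 kcal/mol.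

Now item by item. On the look of the saddle point: the blind forecast that the transition state would be central holds: the transition state is central. On the forming bond: the blind forecast of 2.08 Å for C8-N7 at the transition state is 0.21 Å shorter than the calculated value. On the breaking bond: the forecast of 2.12 Å for C8-N4 is 0.18 Å shorter than the calculated value. On the height: the blind forecast of 45.0 kcal/mol for the barrier in electronic energy at B3LYP-D3/TZVP in the gas phase (above the reactant as the data set optimised it on its own) lies 23.3 kcal/mol under the calculated value.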